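`CO[C@@]1(C)C[C@H:9]2[N:2]=[N:3][C@@H:1]1[CH:6]=[N:4]2`

The bonds C1-N3 and N2-C9 break, and no new connection between atoms is made in `CO[C@@]1(C)C[C@H:9]2[N:2]=[N:3][C@@H:1]1[CH:6]=[N:4]2>>CO[C@@]1(C)C[CH:9]=[N:4][CH:6]=[CH:1]1.[N:3]#[N:2]`. The reactant `CO[C@@]1(C)C[C@@H]2N=C[C@H]1N=N2`, with its labels `CO[C@@]1(C)C[C@H:9]2[N:2]=[N:3][C@@H:1]1[CH:6]=[N:4]2`, is a bicycle whose two bridgehead carbons, C1 and C9, each carry one hydrogen. Three bridges of two atoms each join these bridgeheads. One bridge is the nitrogen pair, with N3 bonded to C1, N2 bonded to C9, and a double bond between the two nitrogens. Another bridge runs from C1 through C6 and N4 to C9, with a double bond between C6 and N4 and one hydrogen on C6. The remaining bridge runs from C9 through a methylene group to a quaternary carbon bonded to C1, and this quaternary carbon bears a methoxy group and a methyl group. Each ring of the bicycle has six atoms. The nitrogen bridge leaves as dinitrogen, `[N:3]#[N:2]`, and N3-N2 rises to a triple bond. In the ring that stays, C1-C6 rises to a double bond, C9-N4 rises to a double bond, and N4-C6 drops to a single bond. None of the changing bonds touches the methoxy group, the methyl group or the methylene group. The product `CO[C@]1(C)C=CN=CC1`, with its labels `CO[C@@]1(C)C[CH:9]=[N:4][CH:6]=[CH:1]1`, is a dihydropyridine, a single ring of six atoms. Its ring nitrogen is N4, bonded to C9 and C6. C1 and C6, each still with one hydrogen, are the two ends of the carbon-carbon double bond, and C9, with its hydrogen, is the carbon end of the double bond to N4. The quaternary carbon keeps its methoxy and methyl groups and stands between C1 and the methylene group, which in turn stands next to C9. C1 and C9 are stereocentres in the reactant and double-bonded carbons in the product, and the quaternary carbon is the one stereocentre of the product.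

For this reaction's class there is a card, counted over 40 reactions that we computed ourselves; as drawn, each is a retro-Diels-Alder loss of dinitrogen from the bicyclic adduct of an azine and an alkene, and each has a path that joins its two ends; all of them start from the adduct of a 1,2,4-triazine and a 1,1-disubstituted alkene. At ωB97M-V/def2-TZVP//B3LYP-D3(BJ)/def2-SVP in the gas phase, all energies are electronic; a barrier counts from the minimum at the reactant end of the path. From 9.3 kcal/mol to 11.2 kcal/mol run the middle eight tenths of the card's barriers; the median of all is 10.2 kcal/mol. Tried on its own members, each left out in turn, the median of the others misses the calculated barrier by 0.7 kcal/mol on the mean; 100% of these estimates lie within two kcal/mol. The card's estimate for this reaction, made without it, comes to 10.2 kcal/mol. Its calculated barrier is 10.6 kcal/mol. Against the card's middle eight tenths this barrier lies inside the span. The estimate is 0.4 kcal/mol too low; this miss is about as large as the card's mean error, 0.7 kcal/mol. At the saddle point, for C1-N3 the card's middle eight tenths run from 1.80 Å to 1.87 Å, the card's estimate is 1.82 Å, the calculated length 1.86 Å; for N2-C9 the card's middle eight tenths run from 1.77 Å to 1.84 Å, the card's estimate is 1.82 Å, the calculated length 1.79 Å. As judged by how far its bonds have changed, the saddle point is early.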